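How large is the barrier, and how long is the forming bond at the transition state, in the step `c12[cH:4][cH:2][c:5](cc2S(=O)(=O)NCN1C1CC1)Oc1ccc(cc1)C.[CH3:7]>>[C:5]1(=CC2S(NCN(C3CC3)C=2[CH:4][C@H:2]1[CH3:7])(=O)=O)Oc1ccc(C)cc1`?

On seeing the structures the forecaster thought that the new C2-C7 bond would turn C2 into a saturated centre. The forecaster expected a cyclohexadienyl radical to remain, with the unpaired electron spread over C4, C5 and the ring carbon bearing the sulfonyl group. The forecaster judged that a new carbon-carbon sigma bond should repay the cost to the aromatic ring, so the step should be exothermic with an early transition state and a modest barrier.

The forecaster then turned to the substituents. It expected the aryloxy oxygen on C5 to donate a lone pair into the delocalized system. It thought that the sulfonyl group could stabilize the radical further by accepting density. The forecaster reasoned that the mildly nucleophilic methyl radical should profit a little from the sulfonyl group, while the amino nitrogen and the aryloxy oxygen should partly offset this. The forecaster expected only a small effect from the neighbouring aryloxy group on the approach to C2.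

For the height, the forecaster reasoned from methyl addition to an unactivated benzene ring. It expected attraction between the methyl radical and this large substrate to lower the barrier slightly, and it expected the modest radical stabilization to help as well. The forecaster pictured an early transition state with a long forming bond.

The change drawn is an attack of a small carbon radical at a carbon of a six-membered aromatic ring.

Gas-phase electronic energy is meant, measured from the separate molecules.

The neural network potential OrbMol v2 supplied both energies and geometries.

For the height of the step, the calculation yields a 6.1 kcal/mol barrier. The blind forecast of 7.0 kcal/mol for the barrier was 0.9 kcal/mol too high. The step carries a -21.2 kcal/mol reaction energy between the separate, relaxed molecules of the two sides. The barrier rests on a single initial conformer.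

Now the geometry. The bonds C2-C4 and C5-C2 belong to the six-membered ring of the substrate, and in the drawn product each becomes single. Around C2 the ring has C2-C4 of length 1.38 Å at the path's start and C5-C2 measuring 1.39 Å at the path's reactant end. The optimised saddle point has C2-C4 at 1.41 Å at the saddle and C5-C2 measuring 1.41 Å at the saddle. Next come C2-C4 measuring 1.50 Å at the end of the path and C5-C2 measuring 1.49 Å in the path's last minimum.

The remaining bond joins the methyl carbon C7 to the ring carbon C2. The computed product has C2-C7 at 1.54 Å in the path's last minimum. The computed saddle point has C2-C7 measuring 2.20 Å at the saddle. The guess of 2.32 Å for C2-C7 proved 0.12 Å too long. The potential imitates ωB97M-V/def2-TZVPD. The energy of the separated reactants was raised by four tenths of a kcal/mol, a correction fitted to DFT on similar steps.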